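I start with the drawing: `[CH:4]#[N+:3][CH2-:5].C/[CH:6]=[CH:9]/C1CCC1>>C[C@@H:6]1[CH2:5][N:3]=[CH:4][C@H:9]1C1CCC1`. Two partners stand on the left. In `C/[CH:6]=[CH:9]/C1CCC1`, C6 and C9 share the double bond. C6 carries a methyl group. C9 carries a cyclobutyl group. Each of these two carbons also bears one hydrogen. In `[CH:4]#[N+:3][CH2-:5]`, N3 stands between C4 and C5. C4 bears one hydrogen and is triply bonded to N3. C5 is a methylene end with the formal negative charge. N3 holds the formal positive charge.

As drawn, from left to right, this step is a 1,3-dipolar cycloaddition of a nitrile ylide to an alkene.

Now the bonds. On the right, `C[C@@H:6]1[CH2:5][N:3]=[CH:4][C@H:9]1C1CCC1` holds a ring of five atoms. I trace it atom by atom. C6 is bonded to C5, C5 to N3, N3 to C4, C4 to C9, and C9 back to C6. The methyl group stays on C6. The cyclobutyl group stays on C9. On the right, N3 and C4 are joined by a double bond. The formal charges are gone from that side. So C4-C9 is a new bond, and C5-C6 is a new bond. C9-C6 drops to a single bond.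

That settles the drawing. I turn to the path now, walking from the reactant end, and I fix my terms for it. Here, energies are given in electronic energy at B3LYP-D3(BJ)/def2-SVP in the gas phase and a barrier is counted from the complex of the two partners, unless something else is named. Bond orders are Wiberg bond orders in the IAO basis and charges are IAO charges.

Where does the transition state lie? The transition state lies at 34% of the stretch of the path in which the bonds change.

I look at C4-C9 and C5-C6 there. At 34% of the stretch of the path in which the bonds change, the electronic energy at B3LYP-D3(BJ)/def2-SVP in the gas phase is 11.2 kcal/mol above the complex of the two partners, with C4-C9 at 2.42 Å (bond order 0.25), C5-C6 at 2.44 Å (0.26).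

How high is the climb to that point? The calculation gives a barrier of 11.2 kcal/mol in electronic energy above the complex of the two partners at B3LYP-D3(BJ)/def2-SVP in the gas phase. Beside it stands a barrier of 12.8 kcal/mol in electronic energy above the complex of the two partners at ωB97M-V/def2-TZVP//B3LYP-D3(BJ)/def2-SVP in the gas phase.

Which of the two new bonds has come further at that point? At the transition state, C5-C6 and C4-C9 are about equally far along.

How far have the bond changes come there overall? Judged by how far the bond changes have come at the transition state, 25% on average (under 40% early, over 60% late), the transition state is early; the per cent of the stretch says where it lies on the way, which is another measure.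

Do the two new bonds change together along the path, or one after the other? Along the path C5-C6 and C4-C9 change together. I write down the shape as well: the path runs in one stage.

I go on past the transition state and look at C4-C9 and C5-C6 once more. At 74% of the stretch of the path in which the bonds change, the electronic energy at B3LYP-D3(BJ)/def2-SVP in the gas phase is 17.1 kcal/mol below the complex of the two partners, with C4-C9 at 1.98 Å (bond order 0.76), C5-C6 at 1.96 Å (0.80). From the point at 74% of that stretch the energy has 46.8 kcal/mol yet to fall to the minimum at the product end of the path. The step has a reaction energy that comes to -63.9 kcal/mol in electronic energy between the minima at the two ends of the path at B3LYP-D3(BJ)/def2-SVP in the gas phase. This step's reaction energy is better taken from ωB97M-V/def2-TZVP, which on the same geometries gives -71.7 kcal/mol.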